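`COC(OC)[C@H:1]1[CH:3]=[N:4][CH2:8]1>>COC(OC)/[CH:1]=[CH:3]/[N:4]=[CH2:8]`

`CC(C)[C@H:1]1[CH:3]=[N:4][CH2:8]1>>CC(C)/[CH:1]=[CH:3]/[N:4]=[CH2:8]`

The pair shown is made of two reactions of a single class: from left to right as drawn, a four-electron ring opening of a 1-azetine each time.

One group separates the two reactions: the dimethoxymethyl member carries a dimethoxymethyl group where the isopropyl member carries an isopropyl group. On the left-hand side of each reaction stands a four-membered ring of one nitrogen and three carbons, with that group attached to a ring carbon. On the right-hand side of each stands an open chain. The bond changes are the same in both members. C1-C8 breaks, and this is the bond that closes the ring. C1-C3 rises to a double bond, N4-C8 rises to a double bond, and C3-N4 drops to a single bond. The changed group sits on C1 on both sides, directly on an atom whose bonds change. On the left-hand side C1 is the ring carbon bonded to C8 and C3; on the right-hand side it is the chain end double-bonded to C3.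

Structures are not part of the comparison: reactants and products are the gas-phase ones in both media; a reaction energy is, for both members, the difference between the reactant and the product, each at its lowest located minimum, left-hand side subtracted from right-hand side; lower means more negative or less positive, and a lower member is named only where the two differ by more than 1.0 kcal/mol; the level B3LYP-D3(BJ)/def2-SVP and electronic energy are common to the four reaction energies.

The reaction energies in the gas phase are -6.9 kcal/mol (the dimethoxymethyl member) and -9.3 kcal/mol (the isopropyl member); the isopropyl member's reaction energy is the lower of the two, by 2.4 kcal/mol.

The dimethoxymethyl member has a reaction energy of -5.0 kcal/mol in a conductor-like polarizable continuum model of acetonitrile, the isopropyl member one of -8.3 kcal/mol; the two differ by 3.3 kcal/mol, with the isopropyl member the lower.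

Run the isopropyl member's reaction forwards and the dimethoxymethyl member's backwards, on paper: the energy of that exchange is the isopropyl member's reaction energy less the dimethoxymethyl member's.

The dimethoxymethyl member's reaction energy shifts by +1.9 kcal/mol between the gas phase and the conductor-like model of acetonitrile; the isopropyl member's shifts by +1.0 kcal/mol; that takes the difference from -2.4 kcal/mol to -3.3 kcal/mol: a change of 0.9 kcal/mol.

From 264 reactions of this class 313 pairs were formed and counted: 0.4 kcal/mol is the median size of a difference's change, 0.9 kcal/mol that of a reaction energy's shift; in eight pairs out of ten the change is 0.8 kcal/mol or less; for the 232 pairs that can be ranked in the gas phase, the ranking in the conductor-like model of acetonitrile is the same in 218, reversed in none and too close to call in 14; this pair was itself counted.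

In the case of one more pair from this class, no correction is applied: the difference in the gas phase is taken over in the conductor-like model of acetonitrile, and eight times out of ten that misses by 0.8 kcal/mol or less; the ranking is kept in 218 of 232 ranked pairs; for a single reaction energy the median shift is 0.9 kcal/mol, two times the difference's 0.4 kcal/mol or more; the counts compare one setting with the other and give no verdict on the continuum model.

This pair's own difference changes by 0.9 kcal/mol between the two settings, outside the rule's 0.8 kcal/mol; and the isopropyl member keeps the lower reaction energy from the gas phase to the conductor-like model of acetonitrile.

How often such an estimate holds was counted on some computed cases of the class; for further cases it may hold less often.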